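A: The forecaster saw the structures, the list of changing bonds, the level and the medium, and it saw no number of the calculation. The step as drawn is `C[C@@H:3]1[CH:7]=[C:9](C2OCCO2)[CH2:6][S:2]1(=O)=O>>C/[CH:3]=[CH:7]\[C:9](C1OCCO1)=[CH2:6].O=[S:2]=O`.

B: What can anyone read off that drawing?

A: The step drawn here, read from left to right, is a cheletropic loss of sulfur dioxide from a 3-sulfolene to a diene.

A: The ring has five atoms: S2, C3, C7, C9 and C6. S2 carries two oxygens, C3 carries a methyl group, C6 is a methylene and C9 bears a dioxolane ring. C3-S2 breaks, C6-S2 breaks, C7-C9 drops to a single bond, C3-C7 rises to a double bond and C9-C6 rises to a double bond. Sulfur leaves with both of its oxygens. The dioxolane ring stays on C9, and the drawn product has the methyl group cis to C9 across C3-C7.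

B: Start with the climb. What did the forecaster make of it?

A: It reasoned that the methyl group on C3 would swing inward as the ring opened. The forecaster thought that this inward turn would cost energy at the transition state. The forecaster expected the barrier to carry that cost.

B: And the two bonds to sulfur?

A: The forecaster reasoned that a secondary carbon with a methyl group would have the weaker bond to sulfur, so C3-S2 should stretch further. The forecaster judged that the bond at the unsubstituted methylene C6 would stretch less.

B: What look did it give the saddle point?

A: The forecaster argued that sulfur would still be within bonding reach of both carbons and that the diene would be only partly formed. It reasoned too that both distances would already be past their reactant values. It concluded that the transition state would be central.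

B: Now to the calculation. Where do the two bonds start?

A: The path opens with a C3-S2 distance of 1.86 Å at the reactant end of the path and a C6-S2 distance of 1.84 Å.

B: And at the saddle point itself?

A: The optimised structure has a single imaginary frequency of 319i cm-1. Its geometry has a C3-S2 distance of 2.45 Å at the transition state. The forecast of 2.50 Å for C3-S2 was 0.05 Å too long, which counts as a hit.

B: The methylene side?

A: There the structure has a C6-S2 distance of 2.26 Å. The forecast of 2.25 Å for C6-S2 was 0.01 Å too short, which counts as a hit.

B: Distances are one scale. What is the other?

A: By bond order is meant the Wiberg bond order in the IAO basis, by charge the IAO charge, at B3LYP-D3(BJ)/def2-SVP. The two bonds to sulfur stand at C3-S2 with a bond order of 0.28 at the transition state and C6-S2 with a bond order of 0.38. Along the carbon chain the structure has C3-C7 with a bond order of 1.39, C9-C6 with a bond order of 1.34 and C7-C9 with a bond order of 1.47.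

B: How far along does that put each bond to sulfur?

A: C3-S2 has covered 62% of the way to its product bond order. C6-S2 has covered 51% of the way to its product bond order. The two breaking bonds have made 56% of their change in bond order on average. The blind forecast that the transition state would be central holds: the transition state is central.

B: Does the motion across the saddle point involve both bonds?

A: Of the stretching of the two breaking bonds in the imaginary mode, C3-S2 makes up 44%. Of the stretching of the two breaking bonds in the imaginary mode, C6-S2 makes up 56%.

B: Does anything sit between reactant and products?

A: The path runs in two stages through a single transition state, with no minimum between them.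

B: What happens on sulfur meanwhile?

A: S2 starts with a charge of 1.90 e on S2 at the reactant end of the path and reaches a charge of 1.48 e on S2 at the transition state. The methylene carbon starts with a charge of -0.45 e on C6 at the reactant end of the path and reaches a charge of -0.34 e on C6 at the transition state. The carbon with the methyl group starts with a charge of -0.28 e on C3 at the reactant end of the path and reaches a charge of -0.13 e on C3 at the transition state.

B: That leaves the energies. What are they counted against?

A: The level is ωB97M-V/def2-TZVP//B3LYP-D3(BJ)/def2-SVP in the gas phase and the energies are given in free energy (low modes after Grimme, 1 atm), unless something else is named; a barrier is counted from the reactant at its lowest located minimum. For the two sides of the step, the calculation gives a reaction energy in free energy (low modes after Grimme, 1 atm) between the separate, relaxed molecules of the two sides at ωB97M-V/def2-TZVP//B3LYP-D3(BJ)/def2-SVP in the gas phase that comes to 5.5 kcal/mol.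

B: Does a continuum around the molecule enter?

A: Going from the gas phase to the SMD (solvation model based on density) continuum model of toluene at B3LYP-D3(BJ)/def2-SVP, in electronic energy, raises the barrier, counted from the reactant at its lowest located minimum, by 1.1 kcal/mol. Going from the gas phase to the SMD (solvation model based on density) continuum model of acetonitrile at B3LYP-D3(BJ)/def2-SVP, in electronic energy, raises the barrier, counted from the reactant at its lowest located minimum, by 2.1 kcal/mol.

B: And the barrier across the functionals?

A: Keeping the structures of the saddle point and of the minima on both sides as B3LYP-D3(BJ)/def2-SVP gave them, the barrier in free energy (low modes after Grimme, 1 atm) above the reactant at its lowest located minimum in the gas phase is 18.5 kcal/mol at B3LYP-D3(BJ)/def2-SVP, 21.5 kcal/mol at B3LYP-D3(BJ)/6-31G(d), 31.6 kcal/mol at M06-2X/def2-TZVP, 34.2 kcal/mol at ωB97X-D/def2-TZVP and 34.3 kcal/mol at ωB97M-V/def2-TZVP. The blind forecast of 35.0 kcal/mol for the barrier in free energy (low modes after Grimme, 1 atm) above the reactant at its lowest located minimum at ωB97M-V/def2-TZVP//B3LYP-D3(BJ)/def2-SVP in the gas phase was 0.7 kcal/mol too high, which counts as a hit.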